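The bonds to be made in `c1ccc([N-:1][N+:9]#[CH:5])cc1.C[Se][CH:7]=[CH2:3]>>C[Se][C@H:7]1[CH:5]=[N:9][N:1](c2ccccc2)[CH2:3]1` are C5-C7 and N1-C3. As drawn, from left to right, this step is a 1,3-dipolar cycloaddition of a nitrile imine to an alkene. One reactant, `[CH:5]#[N+:9][N-:1]c1ccccc1`, is built on the three-atom chain C5, N9, N1: C5 carries one hydrogen and is drawn triply bonded to N9, N9 bears a formal positive charge, and N1 bears a formal negative charge and a phenyl ring. The other reactant, `[CH2:3]=[CH:7][Se]C`, has a double bond between C7 and C3; C7 carries one hydrogen and a selenium atom with a methyl group, and C3 is a methylene end. Each end of the chain bonds to one end of the alkene, and the product `C[Se][C@H:7]1[CH:5]=[N:9][N:1](c2ccccc2)[CH2:3]1` is drawn with a five-membered ring of C7, C5, N9, N1 and C3. C7-C3 drops to a single bond, and C5-N9 is drawn as a double bond in that ring. The product is drawn with neither formal charge. C7 is a stereocentre there, drawn in one configuration. Every barrier here is an electronic energy at B3LYP-D3(BJ)/def2-SVP; the zero of every barrier is the separated molecules; a solvent model enters by single points alone, on the geometries optimised in the gas phase. This step's barrier stands at 4.1 kcal/mol in the gas phase and at 4.9 kcal/mol in a conductor-like polarizable continuum model of toluene; the shift with the change of medium is +0.8 kcal/mol. With 217 steps of this class counted, a median shift of +1.2 kcal/mol is found, and a span of +0.8 kcal/mol to +1.7 kcal/mol for eight of ten; this step, itself counted, lies at the lower edge of that span. If a further step of this class is in question, to get the barrier in the conductor-like model of toluene, add 1.2 kcal/mol to the one in the gas phase; the margin that goes with the estimate is 0.5 kcal/mol (so far does the span reach from its median); that margin is on the change of medium alone. This step's barrier by the rule is 4.1 kcal/mol plus 1.2 kcal/mol, which is 5.3 kcal/mol; the barrier computed in the conductor-like model of toluene is 4.9 kcal/mol, so that 0.4 kcal/mol lies between the two, inside the margin; had nothing been added, 0.8 kcal/mol would lie between the two.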